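I begin with what the forecaster could see: the structures, the bonds that change, the level and the medium. It could see no number of the calculation. I write the reaction down: `c1(nc([c:7](nc1C(N=C(N)N)=O)[Cl:4])OC)N.C1CC[NH:2]C1>>c1([c:7](nc(C(N=C(N)N)=O)c(n1)N)[NH+:2]1CCCC1)OC.[Cl-:4]`

In kind, the step is an attack of a neutral amine at a chlorine-bearing heteroaryl carbon.

I read the drawing. C7 is a ring carbon and bears Cl4. N2 is the ring nitrogen of the pyrrolidine and bears one hydrogen. Two bonds change: C7-N2 forms and C7-Cl4 breaks. The product keeps that hydrogen on N2 and carries a positive charge there. Chloride is the second product.

Now the forecaster's reasoning, step by step. The forecaster reasoned that in the gas phase only two things would stabilise this separation of charge: the attraction within the pair and a proton contact with the departing chloride. It reasoned that the ring nitrogen next to C7 would activate that carbon by taking up negative charge. It thought the acylguanidine group would withdraw charge but could not accept it directly. The forecaster expected the amino group and the methoxy group to donate into the ring and make it a poorer electrophile. It concluded that these donors would push the barrier up. The forecaster pictured a transition state with the new C7-N2 bond largely formed. It expected C7-Cl4 to be considerably stretched. The forecaster judged that the proton contact with chlorine would help that stretching.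

I keep those commitments in mind and open the calculation.

The neural network potential OrbMol v2 supplied energies and structures. Gas-phase electronic energy is meant, counted from the partners' complex.

I take the height of the step now. The calculation yields a barrier that comes to 30.0 kcal/mol. The blind forecast of 36.0 kcal/mol for the barrier was 6.0 kcal/mol too high. One arrangement and conformer of the partners was followed, and a lower one is not ruled out.

I also want the energy of the whole step. Next comes a reaction energy that comes to -16.1 kcal/mol between the minima at either end, with the products still together as an ion pair.

Now the geometry, picture by picture. GFN2-xTB yielded the Wiberg bond orders and the charges.

I ask about the new bond. The optimised saddle point has C7-N2 of length 1.81 Å at the saddle point. The guess of 1.65 Å for C7-N2 lay 0.16 Å too short. That same picture carries a C7-N2 bond order of 0.49. In the product I read C7-N2 at 1.47 Å at the path's end.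

I turn to the bond to chlorine. The saddle point shows a C7-Cl4 bond order of 0.71 at the transition state. The reactant has C7-Cl4 at 1.74 Å at the path's reactant end, and the saddle point has a C7-Cl4 separation of 1.95 Å in the transition state. The guess of 2.25 Å for C7-Cl4 was 0.30 Å too long. The potential imitates ωB97M-V/def2-TZVPD. The energy of the saddle point was lowered by three tenths of a kcal/mol, to match DFT on related steps.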